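Notes to self: one saddle point, read at several levels. Start from the drawing: `FC(F)(F)c1cccc([CH2:4][OH:7])c1.C1C[C:6](=[O:5])C1>>FC(F)(F)c1cccc([CH:4]=[O:7])c1.C1C[CH:6]([OH:5])C1`. On the left, C4 is a benzylic carbon. It carries O7 with its hydrogen H7, the hydrogen H4 and a benzene ring, and that ring has a trifluoromethyl group meta to C4. The partner is cyclobutanone, `[O:5]=[C:6]1CCC1`, where C6 belongs to a four-membered ring and carries O5 as its carbonyl oxygen. On the right, the former H4 stands on C6 and the former H7 on O5. C4 is now an aldehyde carbon, and C6 the alcohol carbon of cyclobutanol. So two bonds form, H4-C6 and H7-O5, and two break, H4-C4 and O7-H7. C4-O7 rises to a double bond and C6-O5 drops to a single bond. The step drawn here, read from left to right, is an uncatalysed transfer of two hydrogens from an alcohol to a carbonyl group.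

The saddle point and the minima on both sides were optimised at B3LYP-D3(BJ)/def2-SVP. Every other level in these notes is a single point on those geometries. Two things are open. How high is the barrier at each level? And what reaction energy goes with it?

What follows is electronic energy at B3LYP-D3(BJ)/def2-SVP in the gas phase, with each barrier counted from the separated molecules, wherever nothing else is named. Start at the level of the geometries themselves, where the step has a 19.2 kcal/mol barrier above the separated molecules, in electronic energy at B3LYP-D3(BJ)/def2-SVP in the gas phase. For the change from left to right, the calculation finds a reaction energy that comes to 1.5 kcal/mol between the separate, relaxed molecules of the two sides, in electronic energy at B3LYP-D3(BJ)/def2-SVP in the gas phase.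

Next comes a single point with another basis set. What does the single point at B3LYP-D3(BJ)/6-31G(d) give? The step has a 22.2 kcal/mol barrier above the separated molecules, in electronic energy at B3LYP-D3(BJ)/6-31G(d)//B3LYP-D3(BJ)/def2-SVP in the gas phase. Its reaction energy is given as a reaction energy that comes to 1.3 kcal/mol between the separate, relaxed molecules of the two sides, in electronic energy at B3LYP-D3(BJ)/6-31G(d)//B3LYP-D3(BJ)/def2-SVP in the gas phase. Set against B3LYP-D3(BJ)/def2-SVP, B3LYP-D3(BJ)/6-31G(d)//B3LYP-D3(BJ)/def2-SVP raises the barrier, counted from the separated molecules, by 3.0 kcal/mol; both barriers are in electronic energy in the gas phase.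

Last comes the remaining single point. What are the two numbers at PBE0-D3(BJ)/def2-TZVP? The step has a 20.7 kcal/mol barrier above the separated molecules, in electronic energy at PBE0-D3(BJ)/def2-TZVP//B3LYP-D3(BJ)/def2-SVP in the gas phase. Beside it stands a reaction energy that comes to 2.2 kcal/mol between the separate, relaxed molecules of the two sides, in electronic energy at PBE0-D3(BJ)/def2-TZVP//B3LYP-D3(BJ)/def2-SVP in the gas phase. Set against B3LYP-D3(BJ)/def2-SVP, PBE0-D3(BJ)/def2-TZVP//B3LYP-D3(BJ)/def2-SVP raises the barrier, counted from the separated molecules, by 1.5 kcal/mol; both barriers are in electronic energy in the gas phase. Outside that comparison, ωB97M-V/def2-TZVP, which benchmarks usually find more accurate, gives this step a barrier of 28.3 kcal/mol on the same geometries.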